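`N[C:2]1=[N:7][O:6][C:5](=O)C1`

Question: what does the exchange of the amino group on C2 for a hydroxy group do to the barrier of this ring contraction, and what differs at the transition state?

Both reactions start from the same five-membered ring, in which C2 is doubly bonded to N7, N7 is bonded to O6, and O6 is bonded to the carbonyl carbon C5. A methylene group links C5 to C2. In both, C5-O6 breaks, C5-N7 forms and C2-O6 forms, and the reacting atoms form a ring of four atoms at the transition state. The product holds a three-membered ring of C2, N7 and O6 joined to a four-membered ring. The amino reaction is `N[C:2]1=[N:7][O:6][C:5](=O)C1>>N[C@@:2]12C[C:5](=O)[N:7]1[O:6]2` and the hydroxy reaction is `O=[C:5]1C[C:2](O)=[N:7][O:6]1>>O=[C:5]1C[C:2]2(O)[N:7]1[O:6]2`.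

The group that varies sits directly on C2, an atom that takes up a new bond to O6. How high is each barrier? Which of the new bonds has come further in each member? Where does the charge sit?

For the energies, the level is ωB97M-V/def2-TZVP//B3LYP-D3(BJ)/def2-SVP in the gas phase and the energies are given in electronic energy, unless something else is named; a barrier is counted from the minimum at the reactant end of the path. In the calculation, from the amino member to the hydroxy member the barrier in electronic energy above the minimum at the reactant end of the path at ωB97M-V/def2-TZVP//B3LYP-D3(BJ)/def2-SVP in the gas phase goes up by 1.9 kcal/mol, from 78.8 kcal/mol to 80.7 kcal/mol.

Now the transition states, for which charges are IAO charges and bond orders are Wiberg bond orders in the IAO basis, at B3LYP-D3(BJ)/def2-SVP. The varied group stands on C2. The bond to ask about at the outset is C2-O6. The computed bond orders say that at the transition state of the amino member, C2-O6 is less advanced than C5-N7, and that at the transition state of the hydroxy member, C2-O6 is further along than C5-N7. For the amino member, set against the breaking bond, at the transition state of the amino member, C5-N7 is further along than C5-O6. As for the place on the path, the transition state is central in both members. Beyond that, the two members are about the same in the mean share of their change in bond order that the three forming and breaking bonds have made, the charge on C5 and the synchronicity, all at the transition state.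

The charges on the reacting atoms come next, beginning with the carbon that bears the group: the charge on C2 at the transition state of the amino member, 0.39 e, is more negative than that at the transition state of the hydroxy member, 0.49 e. On the nitrogen, the charge on N7 at the transition state of the hydroxy member, -0.34 e, is more negative than that at the transition state of the amino member, -0.27 e. On the oxygen that moves from C5 to C2, the charge on O6 at the transition state of the hydroxy member, -0.28 e, is more positive than that at the transition state of the amino member, -0.35 e.

At the product end, the reaction energy in electronic energy between the minima at the two ends of the path at ωB97M-V/def2-TZVP//B3LYP-D3(BJ)/def2-SVP in the gas phase for the hydroxy member, 44.8 kcal/mol, is lower than that for the amino member, 46.6 kcal/mol.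

Which charge goes with the barrier in this pair?

In this pair the lower barrier in electronic energy above the minimum at the reactant end of the path at ωB97M-V/def2-TZVP//B3LYP-D3(BJ)/def2-SVP in the gas phase goes with the more negative charge on O6 at the transition state.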